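`[CH2:3]=[N+:1]=[N-:8].Fc1cc(F)cc([C:7]#[N:9])c1>>Fc1cc(F)cc([C:7]2=[N:9][N:8]=[N:1][CH2:3]2)c1`

`[CH2:3]=[N+:1]=[N-:8].FC(F)(F)[C:7]#[N:9]>>FC(F)(F)[C:7]1=[N:9][N:8]=[N:1][CH2:3]1`

As drawn, from left to right, either reaction is a 1,3-dipolar cycloaddition of a diazo compound to a cyano group.

The 3,5-difluorophenyl member and the trifluoromethyl member share one partner, diazomethane, and one reacting unit in the other partner, the cyano group. In diazomethane the methylene carbon C3 is double-bonded to the central nitrogen N1, which carries a positive formal charge, and N1 is bonded to the terminal nitrogen N8, which carries a negative one. The cyano group is the triple bond C7-N9. In both members two new bonds form, C3-C7 and N8-N9, and no bond breaks; C3-N1 drops to a single bond and C7-N9 drops to a double bond. The one group that is changed is the substituent on C7, an atom that gains a bond. In the 3,5-difluorophenyl member, C7 is attached to a benzene ring with fluorine atoms at both positions meta to that attachment. In the trifluoromethyl member, C7 is attached to a carbon bearing three fluorine atoms. Each product is a neutral five-membered ring, with C7, N9, N8, N1 and C3 in that order, which keeps C3 as a methylene carbon and the changed group on C7.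

Each structure is the one optimised in the gas phase, with the solvent model added by a single-point calculation; all barriers here are electronic energies from one level, B3LYP-D3(BJ)/def2-SVP; which barrier is the lower is said only for gaps over 1.0 kcal/mol; both members' barriers are counted from the separated molecules. The 3,5-difluorophenyl member's barrier stands at 16.9 kcal/mol and the trifluoromethyl member's at 7.3 kcal/mol in the gas phase; the gap is 9.6 kcal/mol, and the lower barrier is the trifluoromethyl member's. In a conductor-like polarizable continuum model of toluene, the 3,5-difluorophenyl member has a barrier of 16.4 kcal/mol and the trifluoromethyl member one of 5.7 kcal/mol, a gap of 10.7 kcal/mol with the trifluoromethyl member as the lower. The 3,5-difluorophenyl member's barrier moves by -0.5 kcal/mol from the gas phase to the conductor-like model of toluene, the trifluoromethyl member's by -1.6 kcal/mol; the gap, the trifluoromethyl member's barrier less the 3,5-difluorophenyl member's, goes from -9.6 kcal/mol to -10.7 kcal/mol: a move of 1.1 kcal/mol. With 32 pairs of 31 reactions of this class counted, by size, the median move is 0.5 kcal/mol for a barrier and 0.5 kcal/mol for a gap, and eight gaps of ten move by 1.3 kcal/mol or less; counted over the 23 pairs whose gap is called in the gas phase: the same order in the conductor-like model of toluene in 21, the other order in none, too close to call in 2; this pair is among those counted. As for a further pair of this class, the gap in the gas phase carries over to the conductor-like model of toluene as it is, within 1.3 kcal/mol in eight cases of ten; a single barrier moves no further here than a gap: 0.5 kcal/mol in the median against 0.5 kcal/mol; these numbers leave aside how near the continuum model comes to the truth. The gap of this pair moves by 1.1 kcal/mol, which lies within the 1.3 kcal/mol that covers eight cases of ten; the trifluoromethyl member has the lower barrier in the gas phase and in the conductor-like model of toluene alike: the order holds.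

How often such an estimate holds was counted on some computed cases of the class; for further cases it may hold less often.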